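`CCC[C:2]#[N+:4][S-:1].c1csc([C:6]#[CH:7])c1`

Read off the structures as drawn, the reacting atoms carry few groups. On one side, C2 bears an unbranched propyl chain. C2 is bonded to N4, and N4 to S1, and this three-atom chain is the reacting part of `CCC[C:2]#[N+:4][S-:1]`. N4 has a formal positive charge and S1 a formal negative charge, and S1 is the end of the chain, with no further substituent. On the other side, C6 bears a thiophene ring, joined through the ring carbon next to the ring sulfur, while C7 is the terminal carbon of the triple bond and carries one hydrogen. This partner is `c1csc([C:6]#[CH:7])c1`. The thiophene is a five-membered ring with one sulfur atom. Its atoms have no labels, and none of its bonds stands among those that change.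

In the reaction `CCC[C:2]#[N+:4][S-:1].c1csc([C:6]#[CH:7])c1>>CCC[c:2]1[n:4][s:1][cH:7][c:6]1-c1cccs1`, the two ends of the three-atom chain join the two carbons of the triple bond: C2-C6 forms and S1-C7 forms. The propyl-bearing carbon thus bonds to the thiophene-bearing carbon, and the sulfur bonds to the carbon with the hydrogen. C2-N4 and C6-C7, each drawn as a triple bond in its reactant, are both drawn as double bonds of the new ring in the Kekulé form of the product.

The product is `CCC[c:2]1[n:4][s:1][cH:7][c:6]1-c1cccs1`, an isothiazole, which is a five-membered ring of one sulfur, one nitrogen and three carbons. It is neutral as drawn. Around the ring the atoms run S1, N4, C2, C6, C7 and back to S1. The propyl chain stays on C2, next to N4. The thiophene ring stays on C6, now the ring carbon between C2 and C7. The hydrogen stays on C7, next to S1.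

This reaction's class has a card, which rests on 59 reactions of our own computing; each is, as drawn, a 1,3-dipolar cycloaddition of a nitrile sulfide to an alkyne, and has a path that joins its two ends; all of them vary in the group on the nitrile sulfide's carbon and in the group on the triple bond. A barrier counts from the separated molecules; all energies are electronic, at ωB97M-V/def2-TZVP//B3LYP-D3(BJ)/def2-SVP in the gas phase. The card's barriers have a median of 6.8 kcal/mol; eight of ten lie between 5.0 kcal/mol and 13.3 kcal/mol. With each member left out in turn, the median of the others misses its barrier by 3.2 kcal/mol on the mean and comes within two kcal/mol for 37% of them. For this reaction the estimate, the median of the other members, is 6.8 kcal/mol. Computed for this reaction itself, the barrier is 10.1 kcal/mol. This barrier lies inside the span in which eight of ten of the card's barriers lie. The estimate missed by 3.3 kcal/mol, too low; that is about as large as the card's mean error of 3.2 kcal/mol. At the saddle point, for C2-C6 eight of ten of the card's reactions have 2.31 Å to 2.45 Å, the card estimates 2.40 Å, and the calculation gives 2.39 Å; for S1-C7 eight of ten of the card's reactions have 2.55 Å to 2.75 Å, the card estimates 2.65 Å, and the calculation gives 2.53 Å. The saddle point is early, judged by how far the bond changes have come.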